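The reactant end of the path holds two separate molecules, the diazo compound `c1ccc([CH:1]=[N+:6]=[N-:3])cc1` and the alkyne `c1cc([C:7]#[CH:9])ccn1`, and the step leads from them to `c1ccc([C@@H:1]2[N:6]=[N:3][C:7](c3ccncc3)=[CH:9]2)cc1`. In the diazo compound, C1 carries the phenyl ring and one hydrogen and is doubly bonded to N6, the central nitrogen, which bears the formal positive charge; N3, the terminal nitrogen, bears the formal negative charge. In the alkyne, C7 and C9 are joined by a triple bond; C7 carries the pyridine ring, at the ring carbon opposite the ring nitrogen, and C9 carries one hydrogen. The step drawn here, read from left to right, is a 1,3-dipolar cycloaddition of a diazo compound to an alkyne. Two bonds form, C1-C9 and N3-C7. C1 and N3, the two ends of the chain through N6, are tied to C9 and C7, so a ring of five atoms closes, made up of C1, N6, N3, C7 and C9. In the drawn product, C1-N6 drops to a single bond, C9-C7 is a double bond, and C1 has become a stereocentre carrying the phenyl ring and its hydrogen, while C7 keeps the pyridine ring. The phenyl ring and the pyridine ring appear unchanged on both sides of the drawing. The open matters are the height of the barrier, the place of the transition state and the order in which the two new bonds arrive.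

Unless something else is named, barriers are counted from the complex of the two partners and given in electronic energy, in the gas phase, at B3LYP-D3(BJ)/def2-SVP. By bond order is meant the Wiberg bond order in the IAO basis, by charge the IAO charge. Where does the transition state lie? The transition state lies at 29% of the stretch of the path in which the bonds change. The atoms to watch there are C1 and C9 on the one side and N3 and C7 on the other: once 29% of the stretch of the path in which the bonds change lies behind, the electronic energy at B3LYP-D3(BJ)/def2-SVP in the gas phase has come to 17.5 kcal/mol above the complex of the two partners; C1-C9 measures 2.14 Å (bond order 0.35), N3-C7 measures 2.44 Å (0.20). How far have the two forming bonds come at this point? Early or late is judged here by the bond orders: on average the two forming bonds have come 26% of their way at the transition state (early under 40%, late over 60%), which makes it early; the place on the way, in per cent of the stretch, is a second measure. How high is the climb to this transition state? The calculation finds a barrier of 17.5 kcal/mol at B3LYP-D3(BJ)/def2-SVP in the gas phase, in electronic energy, above the complex of the two partners. Beside it stands a barrier of 19.6 kcal/mol at ωB97M-V/def2-TZVP//B3LYP-D3(BJ)/def2-SVP in the gas phase, in electronic energy, above the complex of the two partners.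

Do C1-C9 and N3-C7 change together or one after the other? Along the path N3-C7 lags behind C1-C9. C1-C9 has made half of its change by 38% of the stretch of the path in which the bonds change, and N3-C7 has made half of its change by 61% of that stretch. Along the path the bonds change in one stage. Then the eye returns to C1-C9 and N3-C7: once 98% of the stretch of the path in which the bonds change lies behind, the electronic energy at B3LYP-D3(BJ)/def2-SVP in the gas phase has come to 30.7 kcal/mol below the complex of the two partners; C1-C9 measures 1.53 Å (bond order 0.99), N3-C7 measures 1.56 Å (0.96). At 98% of that stretch the path is not yet at its end: the energy there lies 13.4 kcal/mol above the minimum at the product end of the path. The step as a whole comes to a reaction energy of -44.1 kcal/mol at B3LYP-D3(BJ)/def2-SVP in the gas phase, in electronic energy, between the minima at the two ends of the path.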